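In `CCCc1c[cH:5][cH:11][cH:6][c:9]1[O:7][CH2:2][CH:3]=[CH2:8]` the six-membered carbon ring bears the ether oxygen O7 on C9 and a propyl chain on one ring carbon next to C9. The other ring neighbour of C9 is C6, which carries a hydrogen and no substituent. The allyl group is attached to O7 through its methylene carbon C2, and it continues through C3 to the terminal methylene carbon C8. The step as drawn is `CCCc1c[cH:5][cH:11][cH:6][c:9]1[O:7][CH2:2][CH:3]=[CH2:8]>>CCCC1=C[CH:5]=[CH:11][C@@H:6]([CH2:8][CH:3]=[CH2:2])[C:9]1=[O:7]`.

As drawn, from left to right, this step is a Claisen-type [3,3]-sigmatropic rearrangement of an allyl vinyl or allyl aryl ether, sulfide or amine.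

Reading the two sides against each other, C6-C8 forms and O7-C2 breaks, which moves the allyl group from oxygen to ring carbon and joins it there through the former terminal carbon. In the same step C9-O7 and C2-C3 each rise to a double bond, while C3-C8 and C6-C9 each drop to a single bond. In the ring, C6-C11 drops to a single bond and C11-C5 rises to a double bond. The product `[CH2:2]=[CH:3][CH2:8][C@@H:6]1[CH:11]=[CH:5]C=C(CCC)[C:9]1=[O:7]` is a ring ketone in which C6 holds a hydrogen and the allyl group.

The saddle point and the minima on both sides were optimised at B3LYP-D3(BJ)/def2-SVP. At the saddle point, six of the labelled atoms form a ring, and they lie roughly as in the boat form of cyclohexane. How high is the barrier to this saddle point, what reaction energy accompanies it, and how far do both numbers differ from level to level on these same structures?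

As a convention for what comes next, unless something else is named, barriers are counted from the reactant at its lowest located minimum and given in electronic energy, in the gas phase, at B3LYP-D3(BJ)/def2-SVP. On the optimised structures themselves, the calculation gives a barrier that comes to 37.0 kcal/mol in electronic energy above the reactant at its lowest located minimum at B3LYP-D3(BJ)/def2-SVP in the gas phase. The two minima are separated by a reaction energy of 9.9 kcal/mol in electronic energy between the reactant and the product, each at its lowest located minimum at B3LYP-D3(BJ)/def2-SVP in the gas phase.

The first single point on these structures yields a barrier that comes to 38.2 kcal/mol in electronic energy above the reactant at its lowest located minimum at B3LYP/6-31G(d)//B3LYP-D3(BJ)/def2-SVP in the gas phase. Set against B3LYP-D3(BJ)/def2-SVP, B3LYP/6-31G(d)//B3LYP-D3(BJ)/def2-SVP raises the barrier, counted from the reactant at its lowest located minimum, by 1.2 kcal/mol; both barriers are in electronic energy in the gas phase. For the two minima, this single point returns a reaction energy of 10.8 kcal/mol in electronic energy between the reactant and the product, each at its lowest located minimum at B3LYP/6-31G(d)//B3LYP-D3(BJ)/def2-SVP in the gas phase.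

A change of functional, with the basis set kept, brings a barrier that comes to 46.2 kcal/mol in electronic energy above the reactant at its lowest located minimum at M06-2X/6-31G(d)//B3LYP-D3(BJ)/def2-SVP in the gas phase. Set against B3LYP-D3(BJ)/def2-SVP, M06-2X/6-31G(d)//B3LYP-D3(BJ)/def2-SVP raises the barrier, counted from the reactant at its lowest located minimum, by 9.2 kcal/mol; both barriers are in electronic energy in the gas phase. The two minima now stand at a reaction energy of 11.7 kcal/mol in electronic energy between the reactant and the product, each at its lowest located minimum at M06-2X/6-31G(d)//B3LYP-D3(BJ)/def2-SVP in the gas phase.

A change of basis set, with the functional kept, completes the series and brings a barrier that comes to 45.7 kcal/mol in electronic energy above the reactant at its lowest located minimum at M06-2X/def2-TZVP//B3LYP-D3(BJ)/def2-SVP in the gas phase. Set against B3LYP-D3(BJ)/def2-SVP, M06-2X/def2-TZVP//B3LYP-D3(BJ)/def2-SVP raises the barrier, counted from the reactant at its lowest located minimum, by 8.7 kcal/mol; both barriers are in electronic energy in the gas phase. The two minima here are assigned a reaction energy of 12.2 kcal/mol in electronic energy between the reactant and the product, each at its lowest located minimum at M06-2X/def2-TZVP//B3LYP-D3(BJ)/def2-SVP in the gas phase.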